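Two new bonds have to be made in `C[C:4](Cl)=[C:7]=O.CC(C)[CH:1]=[C:5]=O>>CC(C)[C@@H:1]1[C:7](=O)[C@@:4](C)(Cl)[C:5]1=O`: C4-C5 forms and C7-C1 forms. Two existing bonds are changed as well: C4-C7 drops to a single bond, and C1-C5 drops to a single bond.

The step drawn here, read from left to right, is a [2+2] cycloaddition of two ketenes to a cyclobutane-1,3-dione.

What are the two molecules that meet? One is `C[C:4](Cl)=[C:7]=O`. Its two adjacent double bonds run from C4 through C7 to an oxygen atom. The other is `CC(C)[CH:1]=[C:5]=O`, and the same arrangement runs in it from C1 through C5 to its oxygen atom. Each ketene therefore offers one end carbon, C4 or C1, and one carbonyl carbon, C7 or C5.

What do the reacting atoms bear? C4 carries a methyl group and a chlorine atom, and it has no hydrogen atom. C1 carries an isopropyl group and one hydrogen atom. C7 and C5 carry no substituent at all beyond their doubly bonded oxygen atoms. The two end carbons thus differ in what they bear, and the two carbonyl carbons are alike as drawn.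

Which atoms pair up? Each new bond joins the end carbon of one ketene to the carbonyl carbon of the other. C4 takes C5 as its new partner, and C1 takes C7. The two carbonyl carbons stay apart from each other, and so do the two end carbons.

What stands at the end of the step? The product is `CC(C)[C@H:1]1[C:5](=O)[C@:4](C)(Cl)[C:7]1=O`, which has a ring of four carbon atoms. Going round it, one meets C1, C7, C4 and C5, and then C1 again. Both carbon-oxygen double bonds remain, now as two ring ketone groups at C7 and C5, and each of these carbons lies between C1 and C4. The substituents stay where they were: C4 holds the methyl group and the chlorine atom, and C1 holds the isopropyl group and its hydrogen atom.

A bond's progress is the share made of its change in Wiberg bond order from end to end of the path; the energies, electronic, in the gas phase, at B3LYP-D3(BJ)/def2-SVP, count from the complex of the two partners. This step's barrier is 20.6 kcal/mol and its reaction energy -29.6 kcal/mol. The saddle point in numbers: C4-C5 1.82 Å (bond order 0.55) and C7-C1 2.74 Å (bond order 0.10).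

35%: so far, on the mean, the two forming bonds have come at the saddle point; over 68 steps of the class, computed alike, the median is 39%, and the middle eight tenths run from 29% to 47%: this step lies inside that span. Cut in two at their median reaction energy, -27.8 kcal/mol, these steps part so: the more downhill half has its saddle points at a median of 33%, the other half at 43%: in this class the bonds have come less far at the saddle points of the more downhill steps; this step is of the more downhill half. Its class beside two others computed alike, in the order of their median reaction energies; each gives that median and the median of how far the bonds have come at the saddle points: a 1,3-dipolar cycloaddition of a nitrile imine to an alkyne, 149 steps: -107.9 kcal/mol, 15%; this step's class, 68 steps: -27.8 kcal/mol, 39%; a [2+2] cycloreversion of a beta-lactone to a ketene and a carbonyl compound, 143 steps: +25.4 kcal/mol, 62%. Of every 100 steps of this step's class 99 have the bond in C4-C5's place further along at the saddle point, 1 the one in C7-C1's place, and in 0 the two are level or no call can be made; in this step C4-C5 is the further along. Within 10 points of the median of this step's class: there lie eight of ten or more of its steps, and so much a next step of the class has to allow for; less far the more downhill that next step is.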